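The first partner, `C/[N+:6]([CH2-:1])=[CH:5]/C#N`, has a positively charged nitrogen N6 at its centre. N6 bears a methyl group and is joined to two carbon ends. One end is C1, a methylene carbon drawn with the negative charge. The other end is C5, which carries one hydrogen and a cyano group. The second partner, `C[C:7](C)=[CH2:8]`, is an alkene with unlike ends: C7 carries two methyl groups, and C8 is a plain methylene.

The product is `C[N:6]1[CH2:1][C:7](C)(C)[CH2:8][C@@H:5]1C#N`. Its ring has five members, made up of the nitrogen and four carbons. To close it, C5-C8 forms and C1-C7 forms. In the drawing C8-C7 drops to a single bond, and so does N6-C5. The carbon with the cyano group is thus joined to the methylene end of the alkene, and the charged methylene is joined to the carbon with the two methyl groups.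

Several things are left open by the drawings. Do the bond changes fall in one stretch or in separate ones? Where along that stretch does the top of the energy profile lie? How high is it, and how long are the two new contacts on either side of it?

Two conventions are needed to follow the path. For the bonds, by bond order is meant the Wiberg bond order in the IAO basis. For the energies, the level is B3LYP-D3(BJ)/def2-SVP in the gas phase and the energies are given in electronic energy, unless something else is named; a barrier is counted from the complex of the two partners.

On the shape of the path, the calculation finds that along the path the bonds change in one stage.

The two contacts to look at on the reactant side are the one from C5 to the methylene end and the one from C1 to the dimethyl end. In the computed path, at 27% of the stretch of the path in which the bonds change the electronic energy at B3LYP-D3(BJ)/def2-SVP in the gas phase is 8.1 kcal/mol above the complex of the two partners, with C5-C8 at 2.57 Å (bond order 0.17), C1-C7 at 2.43 Å (0.20).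

Where is the summit? According to the path, the transition state lies at 38% of the stretch of the path in which the bonds change. As for its character, judged by how far the bond changes have come, the transition state is early.

What do the same two contacts look like beyond the summit? There, at 52% of the stretch of the path in which the bonds change the electronic energy at B3LYP-D3(BJ)/def2-SVP in the gas phase is 6.4 kcal/mol above the complex of the two partners, with C5-C8 at 2.32 Å (bond order 0.44), C1-C7 at 2.11 Å (0.52).

Where does each new bond reach the middle of its own change? For the bond at the cyano-bearing carbon, C5-C8 is half changed at 55% of the stretch of the path in which the bonds change. For the bond at the charged methylene, C1-C7 is half changed at 49% of that stretch.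

The last question is the height of the summit. The geometry's own level yields a barrier in electronic energy above the complex of the two partners at B3LYP-D3(BJ)/def2-SVP in the gas phase that comes to 9.1 kcal/mol. A single-point energy on the same geometries leads to a barrier in electronic energy above the complex of the two partners at ωB97M-V/def2-TZVP//B3LYP-D3(BJ)/def2-SVP in the gas phase that comes to 10.8 kcal/mol.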